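`Cl[C:7]([CH:4]=[CH2:3])=[CH2:5].O=C1NC(=O)[CH:2]=[CH:6]1`

Which groups stand at the reacting atoms? In both members a four-carbon diene chain, C3, C4, C7 and C5, meets the ring double bond C2-C6 of `O=C1[CH:6]=[CH:2]C(=O)N1`, and C2 and C6 each carry a carbonyl group of the imide ring. C3-C6 and C5-C2 form. C2-C6 drops to a single bond, as do C3-C4 and C7-C5, and C4-C7 rises to a double bond.

What is changed? One group, on C7: a chlorine atom in the chloro member, `[CH2:3]=[CH:4][C:7](=[CH2:5])Cl`, and a methyl group in the methyl member, `[CH2:3]=[CH:4][C:7](=[CH2:5])C`. C7 itself forms no new bond. It stands next to C5, which does.

What might that change do? The forecaster reasoned that the group on C7 would act mainly through the electronic character of the diene. It expected the methyl group to donate mildly and to raise the diene's highest occupied orbital. The forecaster thought that the chlorine's inductive pull would roughly cancel or slightly outweigh its lone-pair donation. That diene should then be less nucleophilic than the methyl one. The forecaster concluded that the methyl member would have the lower barrier, and it guessed a size for the gap.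

The level is ωB97M-V/def2-TZVP//B3LYP-D3(BJ)/def2-SVP in the gas phase and the energies are given in electronic energy, unless something else is named; a barrier is counted from the separated molecules. Which barrier stands above which? The blind forecast that the methyl member would have the lower barrier holds: the barrier in electronic energy above the separated molecules at ωB97M-V/def2-TZVP//B3LYP-D3(BJ)/def2-SVP in the gas phase for the chloro member, 13.1 kcal/mol, is higher than that for the methyl member, 11.8 kcal/mol. Set side by side in the calculation, the barrier in electronic energy above the separated molecules at ωB97M-V/def2-TZVP//B3LYP-D3(BJ)/def2-SVP in the gas phase of the chloro member lies 1.3 kcal/mol above that of the methyl member. As for the size of that gap, the blind forecast of 1.5 kcal/mol for the gap by which the methyl member would lie below the other, both barriers taken in electronic energy above the separated molecules at ωB97M-V/def2-TZVP//B3LYP-D3(BJ)/def2-SVP in the gas phase, came out 0.2 kcal/mol too large, which counts as a hit.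

What do the transition states look like? Both members are taken along the endo path, through a transition state whose reacting atoms form a ring of six atoms. The group stands beside C5. The bond to ask about then is C5-C2, and next C3-C6 at the other end of the diene. By bond order is meant the Wiberg bond order in the IAO basis, at B3LYP-D3(BJ)/def2-SVP. Across the pair, the two members are about the same in the C3-C6 distance, the C5-C2 distance, the share of its change in bond order that C3-C6 has made and the share of its change in bond order that C5-C2 has made, all at the transition state. Within the methyl member, C3-C6 at the transition state of the methyl member, 2.32 Å, is longer than C5-C2, 2.26 Å. Bond by bond, C5-C2 and C3-C6 are about equally far along at the transition state of the methyl member, and C5-C2 and C3-C6 are about equally far along at the transition state of the chloro member. Along the path, the transition state is early in both members.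

Where does each step end? At the close of the step, the calculation finds that the reaction energy in electronic energy between the separate, relaxed molecules of the two sides at ωB97M-V/def2-TZVP//B3LYP-D3(BJ)/def2-SVP in the gas phase for the methyl member, -51.3 kcal/mol, and that for the chloro member, -50.5 kcal/mol, are about the same.

A second pair of barriers closes the comparison, and there the barrier in electronic energy above the separated molecules at B3LYP-D3(BJ)/def2-SVP in the gas phase for the chloro member, 6.3 kcal/mol, is higher than that for the methyl member, 4.8 kcal/mol.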